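Look at the reaction as drawn: `CC(C)C[C@@:6]1(C)[CH:2]=[CH:7][CH2:1]1>>CC(C)C/[C:6](C)=[CH:2]/[CH:7]=[CH2:1]`. What sits on the reacting atoms? C6 is a quaternary ring carbon, and it carries a methyl group and an isobutyl group, with one methylene between C6 and the branching carbon of that chain. One ring neighbour of C6 is C2, which bears one hydrogen and is joined by a double bond to C7, which also bears one hydrogen. The other ring neighbour of C6 is C1, a methylene, and C1 closes the ring through its bond to C7. What ring do you have, then? Count C6, C2, C7 and C1: four carbons and one double bond, a cyclobutene. C6 has four different neighbours, so it is a stereocentre as drawn.

Now turn to the right-hand side. What do you find there? The ring is gone, and you see an open chain of the same four carbons, in the order C1, C7, C2, C6, with a double bond at each end of it. The methyl and isobutyl groups still stand on C6, which is now an alkene carbon, so the stereocentre of the reactant is gone. Nothing has been added or taken away: the reactant and the diene are isomers. Which bond has to give way? You can read it off the two drawings: C6 and C1 are bonded on the left and apart on the right. The double bond of the ring has moved out to the two ends of the chain, and all of this happens in the same step. So how high is the barrier to this ring opening?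

Energies are electronic, at B3LYP-D3(BJ)/def2-SVP; the barrier is counted from the minimum at the reactant end of the path; each number in a solvent rests on single points at the gas-phase geometries and is set against the gas phase; 0.5 kcal/mol or less counts as about the same. The calculation gives this ring opening a barrier of 35.9 kcal/mol in the gas phase. The conductor-like model lowers the barrier by 0.2 kcal/mol in acetonitrile and lowers it by 0.1 kcal/mol in toluene: both count as about the same as in the gas phase. SMD leaves the barrier unchanged to the tenth of a kcal/mol in acetonitrile and raises it by 0.2 kcal/mol in toluene: both count as about the same as in the gas phase. Which of the two continuum models is used, the conductor-like one or SMD, moves the barrier by no more than 0.5 kcal/mol for either solvent. Charges are IAO charges. The labelled atoms are C6, the ring carbon with the methyl and isobutyl groups, C2 and C7, the alkene carbons of the ring, and C1, the ring methylene; at them C6-C1 breaks, C6-C2 rises to a double bond, C7-C1 rises to a double bond and C2-C7 drops to a single bond. At the transition state the labelled atoms bear about as much charge, signs aside, as at the reactant end of the path. Take 100 steps computed alike whose labelled atoms bear about as much charge, signs aside, at the transition state: acetonitrile in the conductor-like model lowers the barrier in 51 of them, leaves it about the same in 33 and raises it in 16; this step is among the 33 with about the same barrier; in SMD acetonitrile leaves this step's barrier about the same.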